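`[H]/N=C(/C)[N:6](C)[O:8][CH3:1]`

The reacting atoms form a short chain as drawn, with the methyl carbon C1 on O8 and O8 on N6, while a second methyl group and an imine carbon also sit on N6: `[H]/N=C(/C)[N:6](C)[O:8][CH3:1]>>[H]/N=C(/C)[N+:6](C)([O-:8])[CH3:1]`.

A carbon-nitrogen bond forms and a carbon-oxygen bond breaks: this pattern the step shares with the other members of its class, steps that start from one molecule, all from two public data sets, all recomputed at one level. Of a structure only the changing bonds, and which of them have an atom in common, decide on membership; 10 non-hydrogen atoms is the largest member's size.

What is the reactant? It is one neutral molecule, `[H]/N=C(/C)[N:6](C)[O:8][CH3:1]`. Its imine carbon carries three things: a methyl group, a double bond to a nitrogen that bears a hydrogen, and a single bond to N6. N6 has three neighbours and no formal charge. O8 has two neighbours, N6 and C1, and also no formal charge. C1 is a methyl carbon with three hydrogens, and O8 is its sole non-hydrogen neighbour.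

Which bonds change? C1 and N6 are not bonded in the reactant, and O8 stands between them. C1-O8 breaks and C1-N6 forms, so C1 exchanges O8 for N6 as its partner, with its three hydrogens still on it.

What is new in the product? The product is `[H]/N=C(/C)[N+:6](C)([CH3:1])[O-:8]`. N6 now bears four groups, two of them methyl groups, and a formal positive charge. O8 has N6 as its sole neighbour and bears a formal negative charge. These two charges stand on adjacent atoms, and the molecule has no net charge.

The two barriers told here count from the minimum at the reactant end of the path; in this class one molecule passes through the saddle point; all at B3LYP-D3(BJ)/def2-SVP, geometries and harmonic frequencies too, as an ideal gas at 298.15 K and 1 atm. Zero-point energy, thermal enthalpy and entropy all change on the way up; the first two changes, and minus the temperature times the third, make the electronic barrier a free energy of activation.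

This step has an electronic barrier of 77.5 kcal/mol; in free energy it stands at 75.5 kcal/mol: a correction of -2.0 kcal/mol.

In the 111 steps counted for this class the median correction is -1.6 kcal/mol, four in five from -2.4 kcal/mol to -0.5 kcal/mol; this step's correction lies inside that range.

With only the electronic barrier of a further step in hand: take off 1.6 kcal/mol, keep 1.1 kcal/mol as margin; at least four of five counted steps lay inside.

Checked on this step itself: 75.9 kcal/mol from the rule, 75.5 kcal/mol from the calculation, a distance of 0.4 kcal/mol, inside the margin.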